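In the step drawn as `COC[C@@]1(C(=O)OC)C[C@H:9]2[C:7](=O)[O:3][C@@H:8]1[CH:6]=[CH:4]2>>O=[C:7]=[O:3].COC[C@@]1(C(=O)OC)C[CH:9]=[CH:4][CH:6]=[CH:8]1`, the bridgehead C8 carries the ring oxygen O3 and the bridgehead C9 carries the carbonyl carbon C7, while the quaternary ring carbon beside C8 bears a methoxymethyl group and a methyl ester, and a ring methylene stands beside C9. The step drawn here, read from left to right, is a retro-Diels-Alder loss of carbon dioxide from the bicyclic adduct of a 2-pyrone and an alkene. The reactant `COC[C@@]1(C(=O)OC)C[C@@H:9]2[CH:4]=[CH:6][C@H:8]1[O:3][C:7]2=O` has three bridges between C8 and C9: the lactone bridge of C7 and O3, the alkene bridge of C6 and C4, and the saturated bridge of the methylene and the quaternary carbon. The product side holds two molecules. One is carbon dioxide, `O=[C:7]=[O:3]`, built from C7, O3 and the carbonyl oxygen of the lactone. The other is the six-membered carbocycle `COC[C@]1(C(=O)OC)[CH:8]=[CH:6][CH:4]=[CH:9]C1`, a ring with two carbon-carbon double bonds. Two bonds break: C9-C7 and C8-O3. No pair of atoms that stands apart in the reactant becomes bonded on the product side. O3-C7 rises to a double bond. In the carbocycle, C9-C4 rises to a double bond and C6-C8 rises to a double bond, whereas C4-C6 drops to a single bond. C8 and C9 are stereocentres in the reactant and alkene carbons on the product side, where the one stereocentre is the quaternary carbon. In this class one molecule becomes two; a single level serves throughout, B3LYP-D3(BJ)/def2-SVP in the gas phase, for geometries and harmonic frequencies too; a reaction energy here is the product side's energy less the reactant side's, taken between the separate, relaxed molecules of the two sides; each species counts as an ideal gas at 1 atm, 298.15 K. For this step the calculation gives a reaction energy of -2.4 kcal/mol in electronic energy and of -17.7 kcal/mol in free energy: its correction is -15.3 kcal/mol. By itself the entropy term is -13.0 kcal/mol: each of the two products has translation and rotation of its own, where the one reactant had a single share; beside the entropy term stands -2.3 kcal/mol of zero-point energy and thermal enthalpy. Over 8,144 computed steps of every class in which one molecule becomes two (up to 24 non-hydrogen atoms), the corrections have their median at -15.1 kcal/mol; -17.1 kcal/mol to -13.3 kcal/mol holds four in five; a step of an unknown class can go by this: take 15.1 kcal/mol off its electronic reaction energy, give or take 2.0 kcal/mol. That margin comes from the steps counted, most of which lose a small molecule, and does not hold for every class: many steps that split a molecule take off about 18 kcal/mol. Within the class, over 384 counted steps, the correction has its median at -15.2 kcal/mol; -15.6 kcal/mol to -14.8 kcal/mol holds four of five; the step told here stands inside that range. For a further step of the class: take 15.2 kcal/mol off its electronic reaction energy to obtain the one in free energy; margin 0.4 kcal/mol, as far as that range reaches from the median; such a margin covers the correction alone and says nothing of how accurate either reaction energy is. This step by the coarser rule: -17.5 kcal/mol, against -17.7 kcal/mol from the calculation, a gap of 0.2 kcal/mol, inside that rule's margin of 2.0 kcal/mol. By the class's rule the estimate is -2.4 kcal/mol less 15.2 kcal/mol, or -17.6 kcal/mol: a gap of 0.1 kcal/mol to the computed -17.7 kcal/mol, inside that rule's margin of 0.4 kcal/mol; the nearer estimate is the class's.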